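The bonds to settle in `CC(C)(C)O[C:2]1=[CH:8][CH2:6][N:7]=[N:4][C@@H:3]1C>>CC(C)(C)O/[C:2](=[CH:3]/C)[CH:8]=[CH2:6].[N:4]#[N:7]` are two that have to break, C3-N4 and C6-N7, and none that has to form between atoms not yet joined. Every other change is a change of bond order between neighbours already bonded to each other. Walk round the starting material, a six-membered ring with a nitrogen-nitrogen double bond in it. N4 is bonded to C3, which carries a methyl group and a hydrogen and is the one stereocentre. C3 is bonded to C2, which carries the tert-butoxy group through its oxygen. C2 is double-bonded to C8, a ring carbon with one hydrogen. C8 is bonded to C6, a methylene group, and C6 is bonded to N7, which is double-bonded to N4 and brings the walk back to its start. Each of the two bonds that break joins a ring nitrogen to a carbon next to the carbon-carbon double bond. Cut both and N4 and N7, still bonded to each other, come away as one molecule of dinitrogen. The four ring carbons remain as an open chain, C3, C2, C8 and C6 in that order. That chain is a diene: C6 becomes a terminal methylene carbon double-bonded to C8, and C2, still bearing the tert-butoxy group, is double-bonded to C3. C3 keeps its methyl group and its hydrogen, but it is an alkene carbon now, and the drawn product fixes the geometry of that double bond. One molecule goes in and two come out, with no other reagent taking part.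

No structure was relaxed in a solvent: each number there rests on single points at the gas-phase geometries and is set against the gas phase; energies are electronic, at B3LYP-D3(BJ)/def2-SVP, the barrier counted from the minimum at the reactant end of the path; 0.5 kcal/mol or less counts as about the same. In the calculation, expulsion of dinitrogen from this ring has a barrier of 11.2 kcal/mol in the gas phase. The conductor-like model raises the barrier by 2.0 kcal/mol in acetonitrile and raises it by 1.1 kcal/mol in toluene. SMD raises the barrier by 2.8 kcal/mol in acetonitrile and raises it by 1.5 kcal/mol in toluene. Between the conductor-like model and SMD the barrier differs most for acetonitrile: by 0.8 kcal/mol, SMD's being the higher. The charges are IAO charges. The labelled atoms are the ring carbons C2, C3, C6 and C8 and the ring nitrogens N4 and N7 of the starting material: at them C3-N4 and C6-N7 break, C3-C2 and C8-C6 rise to double bonds, C2-C8 drops to a single bond and N7-N4 rises to a triple bond. The labelled atoms bear about as much charge, whatever its sign, at the transition state as at the reactant end of the path. Take 100 steps computed alike whose labelled atoms bear about as much charge, signs aside, at the transition state: acetonitrile in the conductor-like model lowers the barrier in 51 of them, leaves it about the same in 33 and raises it in 16; this step is among the 16 with the higher barrier; in SMD acetonitrile raises this step's barrier.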